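Bonds to make and break in `Cl/[CH:2]=[CH:1]\[CH:3]=[CH2:8].CO[C:4]1=[CH:6]CCC1=O>>CO[C@:4]12C(=O)CC[C@H:6]1[C@@H:2](Cl)[CH:1]=[CH:3][CH2:8]2`: C8-C4 and C2-C6 are the new ones, and no bond is lost outright. The step drawn here, read from left to right, is a Diels-Alder reaction. The left side has two molecules. One is an open-chain chlorodiene, four carbons in a row in the order C8, C3, C1, C2, with double bonds at C8-C3 and C1-C2. C8 is a methylene end, and C2 carries the chlorine, cis to C3 across C1-C2. The other is a cyclopentenone, a five-membered ring with a ketone in it. Its ring double bond is C4-C6, where C4 carries a methoxy group and stands next to the ketone carbon, and C6 carries one hydrogen. The right side is one bicyclic molecule: a new six-membered ring of C4, C6, C2, C1, C3 and C8, fused to the five-membered ring along C4-C6. C8-C3 drops to a single bond, C1-C2 drops to a single bond, C4-C6 drops to a single bond, and C3-C1 rises to a double bond. Three stereocentres are new: C4 with the methoxy group, C6, and C2 with the chlorine. C8 is now a ring methylene. The level is B3LYP-D3(BJ)/def2-SVP in the gas phase, for geometries and harmonic frequencies too; the two reaction energies told here are taken between the separate, relaxed molecules of the two sides, as the product side's energy less the reactant side's; throughout this class two molecules become one; free energies are for ideal gases at 298.15 K, each species at 1 atm. A correction of +19.2 kcal/mol leads from this step's reaction energy of -37.4 kcal/mol in electronic energy to -18.2 kcal/mol in free energy. The entropy term alone comes to +15.8 kcal/mol: the product is one molecule where two moved and turned freely, and that motion is now vibration; the rest of the correction, +3.4 kcal/mol, is zero-point energy and thermal enthalpy. Whatever the class, over 22,021 computed steps in which two molecules become one, the largest with 28 non-hydrogen atoms, around a median of +18.1 kcal/mol, four in five of the corrections lie from +16.1 kcal/mol to +19.7 kcal/mol; a step of an unknown class can go by this: add 18.1 kcal/mol to its electronic reaction energy, give or take 2.0 kcal/mol. That margin comes from the classes counted, most of them cycloadditions, and does not hold for every class: many steps that join two molecules add only about 15 kcal/mol. Among 4,078 counted steps of this class the median correction is +18.9 kcal/mol; +17.3 kcal/mol to +19.7 kcal/mol holds four in five; this step's own correction lies inside that range. With the class known, add 18.9 kcal/mol to a further step's electronic reaction energy to get the one in free energy, with a margin of 1.6 kcal/mol (how far that range reaches from its median); both margins are on the correction between the two kinds of energy, neither on the level's own error. Here the rule by the count of molecules yields -19.3 kcal/mol and the calculation -18.2 kcal/mol: a gap of 1.1 kcal/mol, inside that rule's margin of 2.0 kcal/mol. By the class's rule the estimate is -37.4 kcal/mol plus 18.9 kcal/mol, or -18.5 kcal/mol: a gap of 0.3 kcal/mol to the computed -18.2 kcal/mol, inside that rule's margin of 1.6 kcal/mol; on this step the class's rule is the closer of the two.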